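Let us start with what stands on the board, `O=[C:4](O)[O:1][C:9](=O)[OH:5]`. The central oxygen O1 bridges two carbonyl carbons, C4 and C9. Each of these carbons carries a carbonyl oxygen and a hydroxyl group; the hydroxyl oxygen on C9 is O5. On the right we write `O=[C:9]=[O:1]` and `O=[C:4](O)[OH:5]`.

Now we read off which bonds must change. The hydroxyl oxygen O5 leaves one carbon for the other: C9-O5 breaks and C4-O5 forms. The bridge opens on one side, where C4-O1 breaks. O1 stays with C9, and C9-O1 rises to a double bond. So C4 trades the bridging oxygen for a hydroxyl oxygen, while C9 keeps two oxygens and departs as the small linear molecule. At the saddle point the reacting atoms C4, O1, C9 and O5 form a ring of four atoms.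

The saddle point and the minima on both sides of it were optimised at B3LYP-D3(BJ)/def2-SVP in the gas phase; the other levels we have are single points on those structures. Here we need a convention for the energies: unless something else is named, an energy here is an electronic energy at B3LYP-D3(BJ)/def2-SVP in the gas phase, and a barrier is counted from the minimum at the reactant end of the path.

What do we want to know? How high is the climb to this four-membered arrangement? How far does that number depend on the level we quote it at? And what does the dispersion term contribute to it?

We take the shifts before the barriers themselves. We begin with the same functional with its dispersion term left out: at B3LYP-D3(BJ)/def2-SVP, in electronic energy, the D3(BJ) dispersion term moves the barrier, counted from the minimum at the reactant end of the path, by 0.7 kcal/mol, which counts as about the same. Then we turn to the other functional with its own basis set: set against B3LYP-D3(BJ)/def2-SVP, ωB97M-V/def2-TZVP//B3LYP-D3(BJ)/def2-SVP raises the barrier, counted from the minimum at the reactant end of the path, by 1.3 kcal/mol, both in electronic energy in the gas phase.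

Now the barriers, in the same order of levels: with the saddle point and the minima on both sides kept as optimised at B3LYP-D3(BJ)/def2-SVP, the barrier in electronic energy above the minimum at the reactant end of the path in the gas phase comes to 41.2 kcal/mol at B3LYP-D3(BJ)/def2-SVP, 42.0 kcal/mol at B3LYP/def2-SVP and 42.5 kcal/mol at ωB97M-V/def2-TZVP.

What remains is the energy of the step from end to end. At the geometry's own level we find a reaction energy of -18.4 kcal/mol in electronic energy between the minima at the two ends of the path at B3LYP-D3(BJ)/def2-SVP in the gas phase. With the dispersion term left out, the single points yield a reaction energy of -19.0 kcal/mol in electronic energy between the minima at the two ends of the path at B3LYP/def2-SVP//B3LYP-D3(BJ)/def2-SVP in the gas phase. For the remaining level we write down a reaction energy of -18.6 kcal/mol in electronic energy between the minima at the two ends of the path at ωB97M-V/def2-TZVP//B3LYP-D3(BJ)/def2-SVP in the gas phase.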